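I start from what is drawn: `CCC/[CH:1]=[CH:2]/[C:8](C)(C)[O:5][C:4]#[N:9]>>CCC[C@H:1]([CH:2]=[C:8](C)C)[N:9]=[C:4]=[O:5]`. On the left, C1 carries a propyl chain and one hydrogen, and it is double-bonded to C2. C2 is joined to C8. C8 carries two methyl groups and O5. O5 leads to C4, and C4 is triple-bonded to N9: a cyano group on oxygen. On the right, N9 sits on C1, and O5 has left C8. C8 keeps its two methyl groups and now stands at the end of a double bond to C2. I commit to the bookkeeping. N9-C1 forms. O5-C8 breaks. C2-C1 drops to a single bond. C8-C2 rises to a double bond. C4-O5 rises to a double bond. N9-C4 is triple on the left and double on the right. The step drawn here, read from left to right, is a [3,3]-sigmatropic rearrangement of an allylic cyanate or thiocyanate to an isocyanate or isothiocyanate. The reacting atoms N9, C4, O5, C8, C2 and C1 form a ring of six atoms at the transition state.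

Two questions are open. How high is the saddle point above the reactant? And how many different numbers can be called its barrier? I fix my convention now. What follows is electronic energy at ωB97M-V/def2-TZVP on geometries from B3LYP-D3(BJ)/def2-SVP in the gas phase, with each barrier counted from the reactant at its lowest located minimum, wherever nothing else is named.

For the bare electronic energy, the calculation finds a barrier of 15.0 kcal/mol at ωB97M-V/def2-TZVP//B3LYP-D3(BJ)/def2-SVP in the gas phase, in electronic energy, above the reactant at its lowest located minimum. That is my starting number. I go through one kind of energy at a time, and the two structures stay the same throughout.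

Zero-point energy is the next term, and with it I write down a barrier of 13.9 kcal/mol at ωB97M-V/def2-TZVP//B3LYP-D3(BJ)/def2-SVP in the gas phase, in electronic energy with zero-point energy, above the reactant at its lowest located minimum. Enthalpy comes next, with a barrier of 13.7 kcal/mol at ωB97M-V/def2-TZVP//B3LYP-D3(BJ)/def2-SVP in the gas phase, in enthalpy, above the reactant at its lowest located minimum. Free energy is the next kind, and I note a barrier of 14.6 kcal/mol at ωB97M-V/def2-TZVP//B3LYP-D3(BJ)/def2-SVP in the gas phase, in free energy (harmonic, 1 atm), above the reactant at its lowest located minimum.

Now the soft vibrations. The treatment of low modes after Grimme gives each vibration an entropy between that of a harmonic oscillator and that of a free rotor, closer to the rotor the softer the vibration, while zero-point energy and enthalpy stay harmonic. Treated this way, the same saddle point carries a barrier of 14.1 kcal/mol at ωB97M-V/def2-TZVP//B3LYP-D3(BJ)/def2-SVP in the gas phase, in free energy (low modes after Grimme, 1 atm), above the reactant at its lowest located minimum.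

The standard state is the last thing I change. The harmonic treatment comes to a barrier of 14.6 kcal/mol at ωB97M-V/def2-TZVP//B3LYP-D3(BJ)/def2-SVP in the gas phase, in free energy (harmonic, 1 M), above the reactant at its lowest located minimum. The treatment of the soft vibrations comes to a barrier of 14.1 kcal/mol at ωB97M-V/def2-TZVP//B3LYP-D3(BJ)/def2-SVP in the gas phase, in free energy (low modes after Grimme, 1 M), above the reactant at its lowest located minimum.

Where does the step lead? The step has a -21.0 kcal/mol reaction energy at ωB97M-V/def2-TZVP//B3LYP-D3(BJ)/def2-SVP in the gas phase, in electronic energy, between the minima at the two ends of the path. It has a -26.3 kcal/mol reaction energy at B3LYP-D3(BJ)/def2-SVP in the gas phase, in electronic energy, between the minima at the two ends of the path.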